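Let us start with the bonds, and you can follow them on the labelled reaction `C/C([N:4]=[CH2:7])=[C:3](\O)[CH2:9]C>>CC([N:4]([CH2-:7])[CH2:9]C)=[C:3]=[OH+]`. C9-N4 forms. C9-C3 breaks. Those are the two changes that the drawing shows in its connections, and both involve C9, the methylene carbon of the ethyl group.

What does that mean for the molecule? In the reactant `[CH2:7]=[N:4]/C(C)=[C:3](/O)[CH2:9]C` the ethyl group hangs on C3, the carbon that also carries the hydroxyl group. N4 sits one carbon away, on the other end of the carbon-carbon double bond, and it is doubly bonded to the terminal methylene C7. In the product `[CH2-:7][N:4]([CH2:9]C)C(C)=[C:3]=[OH+]` the ethyl group stands on N4. The drawing then puts a negative formal charge on C7 and a positive one on the oxygen, and C7-N4 drops to a single bond while the bond from C3 to the oxygen rises to a double bond. You see a neutral molecule on one side and a structure with two separated formal charges on the other.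

How do the reacting atoms arrange themselves at the saddle point? They form a ring of four atoms there, and the ethyl group passes from carbon to nitrogen within it.

Now you need energies, and every energy needs a convention. Here it is: barriers are counted from the minimum at the reactant end of the path; unless something else is named they are given in electronic energy, in the gas phase, at B3LYP-D3(BJ)/def2-SVP. The saddle point and the minima on both sides were optimised at that level; every other level named below is a single point on those same structures.

How high is the climb, and how much does the number move when the level changes? Begin with the full row of barriers: keeping the structures of the saddle point and of the minima on both sides as B3LYP-D3(BJ)/def2-SVP gave them, the barrier in electronic energy above the minimum at the reactant end of the path in the gas phase is 94.3 kcal/mol at B3LYP-D3(BJ)/def2-SVP, 94.7 kcal/mol at B3LYP/def2-SVP, 100.9 kcal/mol at M06-2X/def2-TZVP and 100.0 kcal/mol at ωB97M-V/def2-TZVP.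

Take the closest relative of the geometry's own level next. What does the dispersion term do here? The calculation gives a direct comparison: at B3LYP-D3(BJ)/def2-SVP, in electronic energy, the D3(BJ) dispersion term moves the barrier, counted from the minimum at the reactant end of the path, by 0.5 kcal/mol, which counts as about the same.

And where does the path end? At the geometry's own level the calculation gives a 53.8 kcal/mol reaction energy in electronic energy between the minima at the two ends of the path at B3LYP-D3(BJ)/def2-SVP in the gas phase.

Now change functional and basis set in one go. For the next level in the row, set against B3LYP-D3(BJ)/def2-SVP, M06-2X/def2-TZVP//B3LYP-D3(BJ)/def2-SVP raises the barrier, counted from the minimum at the reactant end of the path, by 6.7 kcal/mol, both in electronic energy in the gas phase. For the product side this level gives a 54.4 kcal/mol reaction energy in electronic energy between the minima at the two ends of the path at M06-2X/def2-TZVP//B3LYP-D3(BJ)/def2-SVP in the gas phase.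

One level remains, so ask the same two questions of it. For the product side the calculation gives a 54.8 kcal/mol reaction energy in electronic energy between the minima at the two ends of the path at ωB97M-V/def2-TZVP//B3LYP-D3(BJ)/def2-SVP in the gas phase. As for the barrier, set against B3LYP-D3(BJ)/def2-SVP, ωB97M-V/def2-TZVP//B3LYP-D3(BJ)/def2-SVP raises the barrier, counted from the minimum at the reactant end of the path, by 5.7 kcal/mol, both in electronic energy in the gas phase.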